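How close do the two end nitrogens of the cyclohexyl azide stand to the two alkyne carbons at the saddle point?

The reaction as drawn is `OS(=O)(O[C@H](C[C@@H]1[C@]2(CCCC(C)([C@@H]2CC=C1C)C)C)[C:3]#[CH:5])=O.[N:9](C1CCCCC1)=[N+:2]=[N-:8]>>C1(CCCCC1)[n:9]1[n:2][n:8][c:3]([cH:5]1)[C@H](OS(=O)(O)=O)C[C@@H]1[C@@]2([C@@H](CC=C1C)C(CCC2)(C)C)C`. In kind, the step is a cycloaddition of an azide to a terminal alkyne that gives the 1,4-triazole.

Which bonds have to change? C5-N9 and C3-N8 form. No bond has to break: C5-C3 and N2-N8 remain in the product, where both belong to the new ring. The product carries a new five-membered ring.

What sits on the reacting atoms? C5 is the terminal alkyne carbon and carries its hydrogen. C3 carries a carbon that bears the sulfate group, and a methylene link joins that carbon to the fused ring frame. In the azide, N9 carries the cyclohexyl ring, N2 is the central nitrogen with the formal positive charge, and N8 is the terminal nitrogen with the formal negative charge. A neural network potential named OrbMol v2 supplied the energies and geometries. The potential stands in for ωB97M-V with def2-TZVPD. A small network taught on related steps at the potential's target DFT level corrected both geometries and energies.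

So what separates the reacting atoms at the saddle point? The calculation places them at 2.11 Å for C5-N9 and 2.14 Å for C3-N8 in the transition structure. The new ring in the product has C5-N9 measuring 1.35 Å in the path's last minimum and a C3-N8 distance of 1.36 Å at the end of the path.

How far have the bonds changed at the transition state? Wiberg bond orders and charges stem from GFN2-xTB. The new bonds show a C5-N9 bond order of 0.28 in the transition structure and a C3-N8 bond order of 0.28. Inside the two partners, the computed structure has a C5-C3 bond order of 2.54 and an N2-N8 bond order of 2.08.

Which partner gives up charge? The cyclohexyl azide has given up electron density at the transition state, and the substrate has taken up electron density at the saddle point.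

How high is the climb to this structure? Gas-phase electronic energy is meant, measured from the isolated molecules. This step has an activation barrier of 18.2 kcal/mol. One starting conformer stands behind the barrier.

And the product side? The two sides are separated by an energy of reaction of -83.3 kcal/mol between the separate, relaxed molecules of the two sides. The drawing leaves out a hydrogen bond from a hydroxyl hydrogen to N8, present at the end. Not drawn is a hydrogen bond at the start, from a hydroxyl hydrogen of the substrate to N9.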